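What happens to the barrier of this cycloaddition if the dimethylcarbamoyl group on the diazo carbon is swapped for a methoxycarbonyl group?

Let us begin with the drawing, `CN(C)C(=O)[CH:1]=[N+:5]=[N-:9].C[C:8]#[CH:3]>>CN(C)C(=O)[C@H:1]1[N:5]=[N:9][C:8](C)=[CH:3]1`. C1 bears the dimethylcarbamoyl group and is bonded to N5, and N9 stands at the end of the diazo chain. The partner is propyne, `[CH:3]#[C:8]C`, with its methyl group on C8 and a hydrogen on C3. The other member starts from `COC(=O)[CH:1]=[N+:5]=[N-:9]`, with the methoxycarbonyl group in the same place. The group that varies therefore sits on C1, an atom that gains a bond. The atom that differs, the amide nitrogen or the ester oxygen, stands on the carbonyl carbon attached to C1. C1-C3 forms and N9-C8 forms in the same step, while C1-N5 drops to a single bond and C3-C8 to a double bond.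

From the structures the forecaster reasoned that the filled orbital of the diazo compound would meet the empty orbital of the alkyne. It pictured C1 as the nucleophilic end. It reasoned that any pull on C1 would weaken this interaction and raise the barrier. The forecaster judged the ester group a strong pull on C1. It argued that the amide nitrogen would push electron density into its carbonyl and blunt that pull. The forecaster expected the dimethylcarbamoyl member to have the lower barrier, and it guessed a figure for the gap.

Here the level is ωB97M-V/def2-TZVP//B3LYP-D3(BJ)/def2-SVP in the gas phase, energies are told in electronic energy and a barrier is measured from the separated molecules, save where something else is named. The blind forecast that the dimethylcarbamoyl member would have the lower barrier does not hold: the barrier in electronic energy above the separated molecules at ωB97M-V/def2-TZVP//B3LYP-D3(BJ)/def2-SVP in the gas phase for the methoxycarbonyl member, 20.2 kcal/mol, is lower than that for the dimethylcarbamoyl member, 21.8 kcal/mol. On the figure itself, the blind forecast of 1.5 kcal/mol for the gap by which the dimethylcarbamoyl member would lie below the other, both barriers taken in electronic energy above the separated molecules at ωB97M-V/def2-TZVP//B3LYP-D3(BJ)/def2-SVP in the gas phase, came out 3.1 kcal/mol too large. The barrier in electronic energy above the separated molecules at ωB97M-V/def2-TZVP//B3LYP-D3(BJ)/def2-SVP in the gas phase of the dimethylcarbamoyl member lies 1.6 kcal/mol above that of the methoxycarbonyl member.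

Now look at each member's transition state. In each, the reacting atoms form a ring of five atoms, and the arrangement is s-trans, with the oxygen of the carbonyl group on C1 on the side of its bond to C1 away from the double bond C1-N5. The bond to ask about is C1-C3, on the atom that carries the varied group, and then N9-C8. Bond orders are Wiberg bond orders in the IAO basis, at B3LYP-D3(BJ)/def2-SVP. The two members are about the same in the mean share of their change in bond order that the two forming bonds have made, the share of its change in bond order that C1-C3 has made, the share of its change in bond order that N9-C8 has made and the synchronicity, all at the transition state. Along the path, the transition state is early in both members.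

The step ends in the ring `CC1=C[C@@H](C(=O)N(C)C)N=N1` for the dimethylcarbamoyl member and in `COC(=O)[C@@H]1C=C(C)N=N1` for the methoxycarbonyl member. The reaction energy in electronic energy between the separate, relaxed molecules of the two sides at ωB97M-V/def2-TZVP//B3LYP-D3(BJ)/def2-SVP in the gas phase for the methoxycarbonyl member, -47.9 kcal/mol, is higher than that for the dimethylcarbamoyl member, -50.2 kcal/mol.

One more comparison of the two barriers closes the answer. The barrier in electronic energy above the separated molecules at B3LYP-D3(BJ)/def2-SVP in the gas phase for the methoxycarbonyl member, 16.4 kcal/mol, and that for the dimethylcarbamoyl member, 16.7 kcal/mol, are about the same.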